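`C1CC1[C:7](/[CH:4]=[CH:9]\[CH:10]=[CH:8]/[CH:11]=[CH2:1])=[CH2:3]`

One new bond has to be made: C1-C3 forms, joining the two methylene ends of the chain, and the whole change can be read from `C1CC1[C:7](/[CH:4]=[CH:9]\[CH:10]=[CH:8]/[CH:11]=[CH2:1])=[CH2:3]>>C1CC1/[C:7]1=[CH:4]/[CH:9]=[CH:10]\[CH:8]=[CH:11]/[CH2:1][CH2:3]1`. The rest is a reshuffling of the double bonds along the chain. C7-C3, C1-C11, C9-C4 and C8-C10 each drop to a single bond. C4-C7, C10-C9 and C11-C8 each rise to a double bond. The cyclopropyl ring stays as drawn, hanging on a ring of eight carbons in the product.

Anyone who makes molecules and is handed a barrier for this step has a few plain questions. How high is the climb? From which structure is that height counted? Does the figure stay put when the same structures go to another method? And where does the step end up?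

As drawn, from left to right, this step is an 8 pi electrocyclic ring closure of an octatetraene. The barrier is counted from the lowest conformer of the tetraene; the reactant end of the computed path is a coiled form of the chain that lies above that conformer, so a height counted from that end is smaller and is not the barrier of the reaction.

Now for a working figure. Throughout, energies are given in electronic energy at ωB97M-V/def2-TZVP//B3LYP-D3(BJ)/def2-SVP in the gas phase and a barrier is counted from the reactant at its lowest located minimum, unless something else is named. For the closing of C1-C3, the calculation arrives at a barrier of 13.7 kcal/mol in electronic energy above the reactant at its lowest located minimum at ωB97M-V/def2-TZVP//B3LYP-D3(BJ)/def2-SVP in the gas phase.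

A second starting point is on offer for the same saddle point, and from it the climb comes out as a barrier of 4.9 kcal/mol in electronic energy above the minimum at the reactant end of the path at ωB97M-V/def2-TZVP//B3LYP-D3(BJ)/def2-SVP in the gas phase.

The next thing to vary is the method, with the geometries left alone. Level after level on the same structures (the saddle point and the minima on both sides, from B3LYP-D3(BJ)/def2-SVP), the barrier in electronic energy above the reactant at its lowest located minimum in the gas phase reads 10.3 kcal/mol at B3LYP-D3(BJ)/def2-SVP, 13.5 kcal/mol at B3LYP/6-31G(d), 10.6 kcal/mol at PBE0-D3(BJ)/def2-TZVP and 13.7 kcal/mol at ωB97M-V/def2-TZVP. Each of these can be set against the method that produced the geometries. On the first comparison, going from B3LYP-D3(BJ)/def2-SVP to B3LYP/6-31G(d)//B3LYP-D3(BJ)/def2-SVP, in electronic energy in the gas phase, raises the barrier, counted from the reactant at its lowest located minimum, by 3.2 kcal/mol. On the second, going from B3LYP-D3(BJ)/def2-SVP to PBE0-D3(BJ)/def2-TZVP//B3LYP-D3(BJ)/def2-SVP, in electronic energy in the gas phase, moves the barrier, counted from the reactant at its lowest located minimum, by 0.3 kcal/mol: the two values count as about the same.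

That leaves the far end of the path, the closed ring. The step has a -26.2 kcal/mol reaction energy in electronic energy between the minima at the two ends of the path at ωB97M-V/def2-TZVP//B3LYP-D3(BJ)/def2-SVP in the gas phase. It also shows a -24.1 kcal/mol reaction energy in electronic energy between the minima at the two ends of the path at B3LYP-D3(BJ)/def2-SVP in the gas phase.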